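Start with the groups on and beside the reacting atoms, and read them off the reaction as drawn: `O=c1o[cH:6][cH:1][cH:7][cH:8]1.CO/[CH:5]=[CH:2]/C=O>>CO[C@H:5]1[C@H:6]2OC(=O)[C@H:8]([CH:7]=[CH:1]2)[C@@H:2]1C=O`. As drawn, from left to right, this step is a Diels-Alder reaction of a 2-pyrone with an alkene. What do you see on the left? The pyrone is a six-membered ring holding one ring oxygen with a carbonyl carbon next to it, and four ring carbons that each carry one hydrogen. C6 is bonded to that ring oxygen, and C8 to the carbonyl carbon. The alkene has a methoxy group on C5 and a formyl group on C2, with one hydrogen on each of these two carbons. What stands on the right? One bicyclic lactone, with C6 and C8 as its bridgeheads and three bridges of two atoms between them: the ring oxygen with the carbonyl carbon, C1 with C7, and C5 with C2. Which bonds are new? Two bonds form, C8-C2 and C6-C5. Which are gone? No bond breaks as drawn. The changes lie in the double bonds: C2-C5 drops to a single bond, C8-C7 drops to a single bond, C1-C6 drops to a single bond, and C7-C1 rises to a double bond. Electronic energies in the gas phase are used throughout; by reaction energy is meant the difference between the separate, relaxed molecules of the two sides; both levels are run on one set of geometries, from B3LYP-D3(BJ)/def2-SVP. At B3LYP-D3(BJ)/def2-SVP this step's reaction energy is -13.9 kcal/mol; at B3LYP-D3(BJ)/def2-TZVP it is -7.2 kcal/mol: the reaction energy shifts by +6.7 kcal/mol. For this class (317 counted steps), the same change of level shifts the reaction energy by +7.0 kcal/mol in the median, by +6.2 kcal/mol to +8.4 kcal/mol in eight of ten; this step is among those counted and lies inside that span. As to a further step of the class, add 7.0 kcal/mol to its reaction energy at B3LYP-D3(BJ)/def2-SVP to estimate the one at B3LYP-D3(BJ)/def2-TZVP, give or take 1.4 kcal/mol, as far as that span reaches from the median; it is the shift's spread that the margin measures: how near either level comes to the true value is another matter. Applied to this step, the rule turns -13.9 kcal/mol into -6.9 kcal/mol (plus 7.0 kcal/mol), where B3LYP-D3(BJ)/def2-TZVP gives -7.2 kcal/mol, a gap of 0.3 kcal/mol, inside the margin. On the same geometries the more reliable ωB97M-V/def2-TZVP gives this step a reaction energy of -20.5 kcal/mol.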